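On seeing the structures, the forecaster thought of a ring closure in which both new bonds would form in a single event. What is there to read off the drawing? Partner A is `N#C[C:9]#[N+:3][O-:6]`, which bears N3, O6 and C9, and partner B is `C[C:4](C)=[CH:7]C=O`, which bears C4 and C7. The whole change is `N#C[C:9]#[N+:3][O-:6].C[C:4](C)=[CH:7]C=O>>C[C:4]1(C)[C:9](C#N)=[N:3][O:6][C@H:7]1C=O`. C9 bears a cyano group, C4 bears two methyl groups, and C7 bears the aldehyde group. C9-C4 forms and O6-C7 forms, so a ring of five atoms closes in the product.

The forecaster reasoned that the cyano group would leave one molecule short of electrons and that the aldehyde group would do the same to the other. It reasoned that neither would therefore donate well, so that the orbital match should be mediocre. The forecaster argued that bonding at the carbon with two methyl groups would cost extra energy, and the barrier was expected to lie above that of an unencumbered case. The forecaster judged the dipole carbon to be the more reactive end and mistakenly pictured the alkene's highest occupied orbital as concentrated on the dimethyl carbon, which is in fact the alkene's electrophilic end, where the lowest unoccupied orbital is larger. On the forecaster's picture the carbon-carbon contact should then be the closer of the two, although the methyl groups were expected to keep it from closing tightly. The oxygen was expected to be only weakly engaged. To the forecaster both distances would be intermediate, and it concluded that the transition state would be central.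

What has to be known before any of this can be weighed? The geometry of the saddle point, where the reacting atoms form a ring of five atoms and the aldehyde carbonyl group is s-cis to the reacting double bond. The optimised structure has C9-C4 at 2.16 Å at the transition state. On this carbon-carbon distance, the forecast of 2.25 Å for C9-C4 was 0.09 Å too long, which counts as a hit. How close is the oxygen? The same structure shows O6-C7 at 2.39 Å. The forecast of 2.40 Å for O6-C7 was 0.01 Å too long, which counts as a hit.

A distance alone does not tell how much bonding there is. For that a definition is needed: the bond orders are of Wiberg's kind, in the IAO basis and the charges are IAO charges, at B3LYP-D3(BJ)/def2-SVP. In the calculation C9-C4 has covered 34% of the way to its product bond order at the transition state, and O6-C7 has covered 21% of the way to its product bond order. Over the pair, the two forming bonds have made 27% of their change in bond order on average. Where on the path does the saddle point then stand? As to its position, the blind forecast that the transition state would be central does not hold: this is an early transition state.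

What does reaching this geometry cost each molecule? A convention for the energies comes before the answer: the level is ωB97M-V/def2-TZVP//B3LYP-D3(BJ)/def2-SVP in the gas phase and the energies are given in free energy (harmonic, 1 atm), unless something else is named; a barrier is counted from the complex of the two partners. Splitting the saddle point into its two molecules, the electronic distortion energy of partner B at B3LYP-D3(BJ)/def2-SVP in the gas phase, 6.7 kcal/mol, is smaller than that of partner A, 21.7 kcal/mol. Against these costs stands an electronic interaction energy of -17.4 kcal/mol between the two distorted partners at the transition state at B3LYP-D3(BJ)/def2-SVP in the gas phase.

How high is the barrier, and how much does it depend on the method? The other functionals come before the reference one. One of them yields a barrier in free energy (harmonic, 1 atm) above the complex of the two partners at B3LYP-D3(BJ)/def2-SVP in the gas phase that comes to 20.2 kcal/mol. Another yields a barrier in free energy (harmonic, 1 atm) above the complex of the two partners at ωB97X-D/def2-TZVP//B3LYP-D3(BJ)/def2-SVP in the gas phase that comes to 24.0 kcal/mol. The reference treatment arrives at a barrier in free energy (harmonic, 1 atm) above the complex of the two partners at ωB97M-V/def2-TZVP//B3LYP-D3(BJ)/def2-SVP in the gas phase that comes to 21.8 kcal/mol. For the height of the climb, the blind forecast of 24.0 kcal/mol for the barrier in free energy (harmonic, 1 atm) above the complex of the two partners at ωB97M-V/def2-TZVP//B3LYP-D3(BJ)/def2-SVP in the gas phase was 2.2 kcal/mol too high.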